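Start with me at the reactant end of the path, where every bond stands as drawn. The reaction you have in front of you is `C[C@@H:2]1[CH2:8][C:6](Br)=[N:1]1>>C/[CH:2]=[N:1]/[C:6](Br)=[CH2:8]`. Take the left side and go round the ring: N1 to C2, C2 to C8, C8 to C6, C6 back to N1. That makes four ring atoms. C2 carries the methyl group and one hydrogen, C8 is a methylene carbon with two hydrogens, and C6 carries the bromine and a double bond to N1. Now take the right side, and you see an open chain: the methyl group on C2, a double bond from C2 to N1, a single bond from N1 to C6, and a double bond from C6 to C8, which is now a methylene end. The bromine stays on C6 and the methyl group stays on C2.

As drawn, from left to right, this step is a four-electron ring opening of a 1-azetine.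

Which bonds must change? C8-C2 breaks, and the ring is open. C8-C6 rises to a double bond. N1-C2 rises to a double bond. C6-N1 drops to a single bond. So you have one bond that breaks, no bond that forms and three bonds that change their order.

Let us bring in the calculation. The level is B3LYP-D3(BJ)/def2-SVP in the gas phase and the energies are given in electronic energy, unless something else is named; a barrier is counted from the minimum at the reactant end of the path. The bond orders are of Wiberg's kind, in the IAO basis and the charges are IAO charges.

How many stages does the path have? The path runs in one stage.

Where does the transition state lie? The transition state comes at 36% of the stretch of the path in which the bonds change. Judged by how far the bond changes have come, the transition state is central. Look at C8-C2 there, the one bond that breaks. 36% into the stretch of the path in which the bonds change, the electronic energy at B3LYP-D3(BJ)/def2-SVP in the gas phase stands at 32.7 kcal/mol above the minimum at the reactant end of the path; C8-C2 is 2.14 Å long (bond order 0.54).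

How high is the climb, then? The climb comes out as a 32.7 kcal/mol barrier in electronic energy above the minimum at the reactant end of the path at B3LYP-D3(BJ)/def2-SVP in the gas phase. Beside it stands a 35.6 kcal/mol barrier in electronic energy above the minimum at the reactant end of the path at ωB97M-V/def2-TZVP//B3LYP-D3(BJ)/def2-SVP in the gas phase.

At which point of the path is C8-C2 half changed? C8-C2 is half changed at 38% of the stretch of the path in which the bonds change.

Now walk on along the path and look at C8-C2 again. 95% into the stretch of the path in which the bonds change, the electronic energy at B3LYP-D3(BJ)/def2-SVP in the gas phase stands at 10.6 kcal/mol above the minimum at the reactant end of the path; C8-C2 is 2.66 Å long (bond order 0.11).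

The point at 95% of that stretch is not the path's end: its energy stands 14.4 kcal/mol above the minimum at the product end of the path. The calculation gives a reaction energy of -3.8 kcal/mol in electronic energy between the minima at the two ends of the path at B3LYP-D3(BJ)/def2-SVP in the gas phase.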